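Bonds to make and bonds to break, by their atom labels, can be read straight off the drawing: `COC(=O)c1ccc(-c2ccc[c:1]([N:2]=[N+:4]=[N-:6])[n:3]2)cc1>>COC(=O)c1ccc(-c2ccc[c:1]3[n:2][n:4][n:6][n:3]23)cc1`. The step drawn here, read from left to right, is an azide-tetrazole ring closure. N3-N6 is the one new bond to make, and no bond has to be broken outright. The starting material, `COC(=O)c1ccc(-c2ccc[c:1]([N:2]=[N+:4]=[N-:6])[n:3]2)cc1`, is a pyridine with two substituents, one on each carbon flanking the ring nitrogen N3. C1 carries the azide. The other flanking carbon carries a benzene ring, and that benzene ring has a methyl ester at its para position. Now the azide chain, which is where the work happens. N2 is bonded to C1, N4 is the central nitrogen with the formal plus charge, and N6 is the end nitrogen with the formal minus charge. The three nitrogens are drawn with double bonds between them, N4-N6 among them. N3 is bonded to its two flanking carbons and has no substituent of its own. The path from N6 back to N3 runs through N4, N2 and C1. Joining N6 to N3 closes a five-membered ring of one carbon and four nitrogens, and this ring shares C1 and N3 with the pyridine ring. In the new ring C1-N2 gains double-bond character, N2-N4 drops in bond order, and N4-N6 is a ring bond. N3 now bears a third ring bond, to N6, and the formal charges of the azide are gone. The benzene ring and the ester take no part in the bond changes. Electronic energies in the gas phase, barriers from the reactant at its lowest located minimum; both levels on geometries from B3LYP-D3(BJ)/def2-SVP. -1.0 kcal/mol: by so much this step's barrier moves from B3LYP-D3(BJ)/def2-SVP, 20.9 kcal/mol, to ωB97M-V/def2-TZVP, 19.9 kcal/mol. Eight of ten of the 355 steps of its class computed alike show a move between -1.0 kcal/mol and +0.8 kcal/mol, with a median of -0.4 kcal/mol: this step lies at the lower edge of that span. Between B3LYP-D3(BJ)/def2-SVP and ωB97M-V/def2-TZVP the class's median move is small, -0.4 kcal/mol: on a next step of this class computed alike it is the allowance that counts: 1.2 kcal/mol around the barrier at B3LYP-D3(BJ)/def2-SVP with the median added, as in eight of ten or more of these steps. On this step itself 20.9 kcal/mol with the median added gives 20.5 kcal/mol, 0.6 kcal/mol from the 19.9 kcal/mol at ωB97M-V/def2-TZVP: within that allowance.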